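Start with the groups around the reacting atoms, read straight off the drawing: `C[S@@+:1]([CH2:8][CH:4]=[CH2:5])[CH-:7]c1cc(F)cc(F)c1>>C[S:1][C@@H:7](c1cc(F)cc(F)c1)[CH2:5][CH:4]=[CH2:8]`. The step drawn here, read from left to right, is a [2,3]-sigmatropic rearrangement of an allylic sulfonium or ammonium ylide. The sulfur S1 carries a formal positive charge and three carbon groups: a methyl group, the methylene C8 of the allyl arm, and C7. C7 carries the formal negative charge, so the two charges sit on neighbouring atoms. Besides S1, C7 holds one hydrogen and a phenyl ring with two fluorine atoms, each meta to C7. The other ring positions carry hydrogen. C8 holds two hydrogens and links S1 to C4. C4 holds one hydrogen and is double-bonded to C5, a plain terminal methylene with two hydrogens. Written as a chain, the reacting atoms run C7, S1, C8, C4, C5, with the charged carbon at one end and the alkene terminus at the other. The reactant drawing fixes a configuration at S1. Four bonds change in the same step. C5-C7 forms, tying the two ends of the chain to each other, and C8-S1 breaks, which cuts the allyl arm away from sulfur. C4-C8 rises to a double bond, and C5-C4 drops to a single bond. The methyl group, the fluorines and the phenyl ring stay outside these changes. The product is a neutral sulfide, an isomer of the reactant. S1 now bears the methyl group and C7, and the formal charges are gone. C7 is now a stereocentre, with a configuration fixed in the drawing, and it bears S1, one hydrogen, the difluorophenyl ring and the new methylene C5. C8 is now the terminal methylene of the new double bond to C4. Counted from the reactant at its lowest located minimum; in this class one molecule passes through the saddle point; all at B3LYP-D3(BJ)/def2-SVP in the gas phase, the geometries and harmonic frequencies too. The energy that vibrations keep at absolute zero, the zero-point energy, differs between starting point and saddle point: that difference is added. This reaction's barrier: 2.9 kcal/mol in electronic energy, 2.3 kcal/mol with zero-point energy; the correction is -0.6 kcal/mol. Four in five of 31 counted reactions of the class show a correction from -1.2 kcal/mol to -0.5 kcal/mol, median -0.8 kcal/mol. For a further reaction of the class: its electronic barrier less 0.8 kcal/mol, margin 0.4 kcal/mol: enough in at least four of five counted reactions. For this reaction the median correction gives 2.1 kcal/mol, the computed barrier 2.3 kcal/mol: a gap of 0.2 kcal/mol, inside the margin.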